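Here is the reaction, `N[CH:4]1[CH2:2]C[CH:3]1[O:8]O>>N[CH:4]([O:8]O)[CH:3]1C[CH2:2]1`, and you start from its bonds: C3-C2 forms, C4-O8 forms, C4-C2 breaks and C3-O8 breaks. What changes in this step is this: a carbon-carbon bond forms, a carbon-oxygen bond forms, a carbon-carbon bond breaks and a carbon-oxygen bond breaks; the class of this step holds steps that start from one molecule, taken from two public data sets and computed anew, that share one pattern of such changes with it. In the steps of one class the same bonds change and the same ones share an atom; the members have at most 10 non-hydrogen atoms.

What is the reactant? It is a four-membered carbon ring: walk from C4 to C2, on to an unlabelled methylene carbon, on to C3, and back to C4. What sits on these atoms? C4 carries an amino group and one hydrogen, C3 carries one hydrogen and a hydroperoxy group attached through O8, and C2 is a methylene carbon with two hydrogens. The other oxygen of that group has no label and carries the group's hydrogen. Which atoms trade partners? C4 gives up its ring neighbour C2 and takes O8, while C3 gives up O8 and takes C2. At the saddle point, the reacting atoms C2, C3, C4 and O8 form a ring of four atoms. And the product? What is new in it is a three-membered carbon ring made of C3, C2 and the unlabelled methylene carbon. C3 now bears C4 as its substituent on that ring, and C4, an open-chain carbon, now bears the amino group, the hydroperoxy group through O8 and one hydrogen.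

In this class one molecule passes through the saddle point; level, geometries and harmonic frequencies: B3LYP-D3(BJ)/def2-SVP; an ideal gas, 298.15 K, 1 atm; barriers count from the minimum at the reactant end of the path. A Gibbs free energy of activation adds to the electronic barrier the changes in zero-point energy, thermal enthalpy and, times minus the temperature, entropy. In electronic energy the barrier is 65.5 kcal/mol, in free energy 62.7 kcal/mol: this step's correction comes to -2.8 kcal/mol. Four in five of 92 counted steps of the class show a correction from -6.5 kcal/mol to -2.4 kcal/mol, median -4.9 kcal/mol; this step's correction lies inside that range. With 4.9 kcal/mol taken off, the electronic barrier met the barrier in free energy within 2.5 kcal/mol in at least four of five counted steps; the same serves for a further step of the class. Tried on this step: 65.5 kcal/mol with 4.9 kcal/mol taken off comes to 60.6 kcal/mol; the calculation gives 62.7 kcal/mol: 2.1 kcal/mol off, inside the margin.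

How often such an estimate holds was counted on some computed cases of the class; for further cases it may hold less often.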